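Which bonds have to be made and broken in `C1CO[B:1]([CH2:9][CH:3]=[CH2:6])O1.CCC[CH:2]=[O:8]>>CCC[C@@H:2]([CH2:6][CH:3]=[CH2:9])[O:8][B:1]1OCCO1`, and how far does the barrier of this step depend on the level of calculation?

As drawn, from left to right, this step is an allylboration of an aldehyde.

Two bonds have to be made, C6-C2 and B1-O8, and one has to be broken, C9-B1. Take the two molecules in turn. The boron partner `[CH2:6]=[CH:3][CH2:9][B:1]1OCCO1` is a cyclic boronic ester: B1 stands in a five-membered ring with two oxygen atoms and two methylene carbons, and its one bond outside that ring goes to C9. C9 is a methylene carbon joined to C3, which bears one hydrogen and is double-bonded to C6, a methylene carbon at the other end of the three-carbon chain. The aldehyde `CCC[CH:2]=[O:8]` is butanal: C2 bears one hydrogen and a propyl chain, and is double-bonded to O8.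

C6, the end of the chain away from boron, is the carbon that bonds to C2, and B1 bonds to O8. As C9-B1 breaks, C3-C9 rises to a double bond and C6-C3 drops to a single bond, while O8-C2 also drops to a single bond. At the saddle point the reacting atoms B1, C9, C3, C6, C2 and O8 form a ring of six atoms, in the shape of a boat.

In the product `[CH2:9]=[CH:3][CH2:6][C@H:2](CCC)[O:8][B:1]1OCCO1`, C2 is a stereocentre bearing hydrogen, the propyl chain, O8 and C6, B1 bears O8 in its five-membered ring's outside position, and C9 is now the methylene end of a new double bond.

On geometries from B3LYP-D3(BJ)/def2-SVP throughout: electronic energies in the gas phase, with barriers from the separated molecules. Between B3LYP/def2-SVP and B3LYP-D3(BJ)/def2-SVP this step's barrier moves by -10.6 kcal/mol: from 17.4 kcal/mol to 6.8 kcal/mol. That move has a median of -9.2 kcal/mol in its class (70 steps computed alike) and runs from -10.1 kcal/mol to -7.9 kcal/mol in eight of ten: this step lies under the lower end of that span. The barrier at B3LYP/def2-SVP with the class's median added came within 1.3 kcal/mol of the barrier at B3LYP-D3(BJ)/def2-SVP in eight of ten or more of these steps: allow for as much on a next step of the class. This step's own sum, 8.2 kcal/mol, misses its barrier at B3LYP-D3(BJ)/def2-SVP by 1.4 kcal/mol: more than the allowance; without the median added the miss is 10.6 kcal/mol; this step is one of the 70 steps counted.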